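The forecaster could see the two drawn structures, the list of bonds that change, the level of theory and the medium; no energy, length or bond order from the calculation was available to it. The reactant `C/[CH:6]=[C:4](\N)O[CH:1]=[O:5]` is an open chain in which C4 bears an amino group, is doubly bonded to C6 and is joined through an oxygen atom to the formyl carbon C1, which carries the carbonyl oxygen O5. In the product `C[C@@H:6]1[O:5][C@H:1]2O[C@:4]21N` two rings share the C4-C1 edge. The bond C4-C1 forms and closes a three-membered ring with the bridging oxygen. The bond C6-O5 forms and closes a four-membered ring made of C6, O5, C1 and C4. In the drawn structures C4-C6 drops to a single bond, and C1-O5 drops to a single bond as well.

The forecaster reasoned that two small fused rings would be costly to build and that the conjugation of the double bond with its substituents would be given up. It reasoned that the polarity of the partners would be mismatched, since the nucleophilic carbon of the double bond would have to bond to the carbonyl oxygen. The forecaster concluded that no ionic shortcut should exist, and it expected a very high barrier. For C4-C1 the forecaster argued that the two atoms start close, being linked through one oxygen atom, so that this contact should already be quite short at the saddle point. For C6-O5 the forecaster thought that the atoms would have to approach from a large separation after a rotation, and it expected this contact to be somewhat the longer of the two. With both contacts short and an energetically costly step, the forecaster expected a transition state that would resemble the product.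

The geometry comes first. At the saddle point the reacting atoms form a ring of four, and the optimised structure has a C4-C1 distance of 1.60 Å at the transition state, to be set beside a C4-C1 distance of 1.45 Å at the product end of the path. On this carbon-carbon contact, the blind forecast of 1.85 Å for C4-C1 at the transition state was 0.25 Å too long. The carbon-oxygen contact of the four-membered ring shows a C6-O5 distance of 2.15 Å, against a C6-O5 distance of 1.47 Å at the product end of the path. The blind forecast of 1.95 Å for C6-O5 at the transition state was 0.20 Å too short.

The next question is how high the saddle point lies. As a convention, unless something else is named, an energy here is an electronic energy at ωB97M-V/def2-TZVP on geometries from B3LYP-D3(BJ)/def2-SVP in the gas phase, and a barrier is counted from the minimum at the reactant end of the path. Across the three methods applied, the barrier in electronic energy above the minimum at the reactant end of the path in the gas phase, always with the saddle point and the minima on both sides as optimised at B3LYP-D3(BJ)/def2-SVP, comes to 82.4 kcal/mol at B3LYP-D3(BJ)/def2-SVP, 83.1 kcal/mol at M06-2X/def2-TZVP and 80.3 kcal/mol at ωB97M-V/def2-TZVP. For the height of the climb, the blind forecast of 60.0 kcal/mol for the barrier in electronic energy above the minimum at the reactant end of the path at ωB97M-V/def2-TZVP//B3LYP-D3(BJ)/def2-SVP in the gas phase was 20.3 kcal/mol too low. The product side of the path is characterised by a reaction energy in electronic energy between the minima at the two ends of the path at ωB97M-V/def2-TZVP//B3LYP-D3(BJ)/def2-SVP in the gas phase that comes to 36.5 kcal/mol.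

What remains is how far the bonding has changed at the saddle point. Here bond orders are Wiberg bond orders in the IAO basis and charges are IAO charges, at B3LYP-D3(BJ)/def2-SVP. For the ring-closing carbon-carbon bond, C4-C1 stands at 69% of its change in bond order at the transition state, while C6-O5 stands at 37% of its change in bond order. In the calculation on average the two forming bonds stand at 53% of their change in bond order. As to the place of the saddle point along the path, the blind forecast that the transition state would be late does not hold: this is a central transition state.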